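`O[CH:1]=[O:5].C=[CH:3][NH:6]C`

Formic acid carries a hydrogen and a hydroxyl group on its carbon C1, which is doubly bonded to the carbonyl oxygen O5. Its partner is a vinylamine: the nitrogen N6 bears a methyl group and a hydrogen, and its third bond goes to the vinyl carbon C3, which bears a hydrogen and is doubly bonded to a terminal methylene. The step as drawn is `O[CH:1]=[O:5].C=[CH:3][NH:6]C>>C=[CH:3][O:5][CH:1](O)[NH:6]C`. What is called its class here: steps of two public data sets, computed anew, whose bonds form, break and change in order between the same elements and in the same pattern as this one's.

The reacting atoms are C1 and O5 of the acid and N6 and C3 of the amine. On the amine side, N6-C3 breaks. The nitrogen takes up a new partner on the acid: N6-C1 forms. The vinyl carbon takes up the carbonyl oxygen: C3-O5 forms. C1-O5 drops to a single bond. At the saddle point C1, O5, C3 and N6 make up a ring of four atoms. Two sides of that ring are the old bonds N6-C3 and C1-O5, and the other two are the new bonds N6-C1 and C3-O5.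

Much around these atoms takes no part as drawn. The hydroxyl group and the hydrogen stay on C1, and the hydroxyl group keeps its own hydrogen. The methyl group and the hydrogen stay on N6. The carbon-carbon double bond at C3 stands on both sides of the arrow, and C3 keeps its hydrogen. No hydrogen changes atom in this step. In the product the vinyl group sits on O5, and C1 now bears four groups: the hydrogen, the hydroxyl group, the vinyloxy group through O5 and the methylamino group through N6.

Barriers from the separated molecules, in electronic energy, in the gas phase, on geometries optimised at B3LYP-D3(BJ)/def2-SVP. At B3LYP/def2-SVP this step's barrier is 63.3 kcal/mol, at B3LYP-D3(BJ)/def2-SVP 58.6 kcal/mol: a move by -4.7 kcal/mol. For that change the class's median is -5.4 kcal/mol over 121 steps computed alike; eight of ten lie between -7.3 kcal/mol and -4.1 kcal/mol; this step lies inside that span. A next step of this class computed alike: its barrier at B3LYP/def2-SVP plus the class's median, give or take 1.9 kcal/mol, is what to expect at B3LYP-D3(BJ)/def2-SVP: it held in eight of ten or more of these steps. On this step itself 63.3 kcal/mol with the median added gives 57.9 kcal/mol, 0.7 kcal/mol from the 58.6 kcal/mol at B3LYP-D3(BJ)/def2-SVP: within that allowance; with nothing added the two barriers lie 4.7 kcal/mol apart; this step is one of the 121 steps counted.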